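The forecaster had the two structures, the bonds that change, the level, the medium and the question; it had no number of the calculation. The reaction as drawn is `CC[C:6](C)=[N+:9]=[N-:7].COC(=O)C[C:4]#[CH:8]>>CC[C@@:6]1(C)[N:9]=[N:7][C:4](CC(=O)OC)=[CH:8]1`. As drawn, from left to right, this step is a 1,3-dipolar cycloaddition of a diazo compound to an alkyne. Partner A is `CC[C:6](C)=[N+:9]=[N-:7]`, which bears C6, N7 and N9, and partner B is `[CH:8]#[C:4]CC(=O)OC`, which bears C4 and C8.

In partner A, C6 carries an ethyl and a methyl group and is bonded to N9, which is bonded to the terminal nitrogen N7. In partner B, C8 is the terminal alkyne carbon, and C4 carries a methylene group linked to the ester group. C6-C8 and N7-C4 are the two new bonds, and they close a five-membered ring of C6, C8, C4, N7 and N9.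

The forecaster reasoned that the ester group stood out of conjugation with the triple bond. Partner B should therefore behave as an essentially unactivated alkyne. The forecaster expected a barrier resembling that of an alkyl diazo compound adding to a simple alkyne, counted from a complex of the two partners. The alkyl groups on C6 should raise the electron density there and make that carbon a better donor. The forecaster judged C6 the dominant donor and C8 the better acceptor. It reasoned that C6-C8 should be considerably more developed than N7-C4 at the transition state. Both forming distances should remain well away from their values in the product, and the two fragments should be only mildly bent. The forecaster concluded that the transition state would stand on the early side of the path.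

We now turn to the calculation. The level is ωB97M-V/def2-TZVP//B3LYP-D3(BJ)/def2-SVP in the gas phase, the energies are given in electronic energy and a barrier is counted from the complex of the two partners, unless something else is named. The path has a single stage, and its saddle point has a single imaginary frequency of 423i cm-1. C6-C8 makes up 60% of the stretching of the two forming bonds in the imaginary mode, and N7-C4 makes up 40% of the stretching of the two forming bonds in the imaginary mode.

A first figure for the climb is an 8.7 kcal/mol barrier in electronic energy above the separated molecules at B3LYP-D3(BJ)/def2-SVP in the gas phase. From the complex of the two partners, the climb comes to a 17.1 kcal/mol barrier in electronic energy above the complex of the two partners at ωB97M-V/def2-TZVP//B3LYP-D3(BJ)/def2-SVP in the gas phase; the blind forecast of 17.0 kcal/mol for the barrier in electronic energy above the complex of the two partners at ωB97M-V/def2-TZVP//B3LYP-D3(BJ)/def2-SVP in the gas phase was 0.1 kcal/mol too low, which counts as a hit. The step as a whole carries a -55.1 kcal/mol reaction energy in electronic energy between the minima at the two ends of the path at ωB97M-V/def2-TZVP//B3LYP-D3(BJ)/def2-SVP in the gas phase.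

The cost of reaching the saddle point can be divided between the partners. The electronic distortion energy of partner A at B3LYP-D3(BJ)/def2-SVP in the gas phase, 14.3 kcal/mol, is larger than that of partner B, 8.2 kcal/mol. Set against that distortion stands an electronic interaction energy of -13.7 kcal/mol between the two distorted partners at the transition state at B3LYP-D3(BJ)/def2-SVP in the gas phase. Among the frontier orbitals, the gap from the HOMO of partner B to the LUMO of partner A at B3LYP-D3(BJ)/def2-SVP, 6.3 eV, is larger than the gap from the HOMO of partner A to the LUMO of partner B at B3LYP-D3(BJ)/def2-SVP, 5.4 eV.

The geometry comes next. The optimised structure has C6-C8 at 2.24 Å at the transition state; the forecast of 2.25 Å for C6-C8 was 0.01 Å too long, which counts as a hit. At the other side of the forming ring it has N7-C4 at 2.39 Å. The forecast of 2.55 Å for N7-C4 was 0.16 Å too long. In the product, the calculation places C6-C8 at 1.50 Å at the product end of the path and N7-C4 at 1.44 Å.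

A length alone leaves the electronic change open, and bond orders address it. By bond order is meant the Wiberg bond order in the IAO basis, by charge the IAO charge, at B3LYP-D3(BJ)/def2-SVP. The saddle point carries a bond order of 0.29 for C6-C8 at the transition state and a bond order of 0.22 for N7-C4. Among the bonds present from the outset, it carries a bond order of 1.29 for C6-N9, a bond order of 2.59 for C8-C4 and a bond order of 2.28 for N9-N7. C6-C8 has made 29% of its change in bond order, and N7-C4 has made 20% of its change in bond order. The two forming bonds have made 24% of their change in bond order on average. As to the place of the saddle point on the path, the blind forecast that the transition state would be early holds: this is an early transition state.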